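`C[c:3]1[n:1][n:10][cH:5][n:4][n:9]1.C[C:8]([N+](=O)[O-])=[CH2:2]`

The bonds to be made in this step are C3-C2 and C5-C8, and none has to be broken outright, as the reaction drawn in full makes plain: `C[c:3]1[n:1][n:10][cH:5][n:4][n:9]1.C[C:8]([N+](=O)[O-])=[CH2:2]>>C[C@@:3]12[N:1]=[N:10][C@@H:5]([N:4]=[N:9]1)[C@:8](C)([N+](=O)[O-])[CH2:2]2`. As drawn, from left to right, this step is a Diels-Alder reaction of an azine with an alkene.

The azine `C[c:3]1[n:1][n:10][cH:5][n:4][n:9]1` is a ring of six atoms, four of them nitrogen. C3 carries a methyl group and C5 carries a hydrogen. On one side of the ring C3 reaches C5 through N1 and N10, on the other through N9 and N4. The alkene `[CH2:2]=[C:8](C)[N+](=O)[O-]` has two carbon atoms in its double bond: C2 is a methylene end, and C8 carries a methyl group and a nitro group. The labels pair the methyl-bearing ring carbon C3 with the methylene end C2, and the hydrogen-bearing ring carbon C5 with C8, the carbon that holds the nitro group.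

Around the two new bonds, others change their order. C3-N1, C3-N9, N10-C5 and N4-C5 drop to single bonds. N1-N10 and N9-N4 rise to double bonds, and C2-C8 drops to a single bond. In the product `C[C@@:8]1([N+](=O)[O-])[CH2:2][C@:3]2(C)[N:1]=[N:10][C@H:5]1[N:4]=[N:9]2`, C3 and C5 are bridgeheads joined by three bridges: N1 and N10, N9 and N4, C2 and C8. C3 keeps its methyl group, C5 its hydrogen, and C8 both of its groups.

The structures leave several things open. How high is the barrier on the way to this product, and where along the path does the transition state lie? Does the path pass through an intermediate? And do the two new bonds change together or one after the other?

For all that comes next, the level is B3LYP-D3(BJ)/def2-SVP in the gas phase and the energies are given in electronic energy, unless something else is named; a barrier is counted from the complex of the two partners. By bond order is meant the Wiberg bond order in the IAO basis, by charge the IAO charge.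

The pairs to watch along the path are C3 with C2 and C5 with C8, the carbon atoms that the new bonds will join. In the calculation, at 1% of the stretch of the path in which the bonds change the electronic energy at B3LYP-D3(BJ)/def2-SVP in the gas phase is 7.4 kcal/mol above the complex of the two partners, with C3-C2 at 2.57 Å (bond order 0.06), C5-C8 at 2.68 Å (0.04).

The next thing to look at is the top of the climb. The climb comes out as a 19.1 kcal/mol barrier in electronic energy above the complex of the two partners at B3LYP-D3(BJ)/def2-SVP in the gas phase. Right beside it stands a 21.3 kcal/mol barrier in electronic energy above the complex of the two partners at ωB97M-V/def2-TZVP//B3LYP-D3(BJ)/def2-SVP in the gas phase. As to its place, the transition state lies at 52% of the stretch of the path in which the bonds change, and judged by how far the bond changes have come, the transition state is central. The path has a single stage.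

Where on the path does each new bond reach the middle of its change? C3-C2 reaches half of its change at 57% of the stretch of the path in which the bonds change, and C5-C8 reaches half of its change at 62% of that stretch.

On the far side of the saddle point the same two pairs of atoms stay in view, along with the energy. At 73% of the stretch of the path in which the bonds change the electronic energy at B3LYP-D3(BJ)/def2-SVP in the gas phase is 11.8 kcal/mol above the complex of the two partners, with C3-C2 at 1.85 Å (bond order 0.70), C5-C8 at 1.97 Å (0.61). At 73% of that stretch the path is not yet at its end: the energy there lies 25.0 kcal/mol above the minimum at the product end of the path. The calculation finds a reaction energy in electronic energy between the minima at the two ends of the path at B3LYP-D3(BJ)/def2-SVP in the gas phase that comes to -13.2 kcal/mol. With the geometries unchanged, a better level, ωB97M-V/def2-TZVP, gives this step a reaction energy of -18.7 kcal/mol.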